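The reacting atoms carry a propargyl group at oxygen and, at sulfur, a methylene group attached to the carbonyl carbon of an ethyl ketone, as the labelled reaction shows: `CCC(=O)C[S:3][O:1][CH2:7][C:8]#[CH:2]>>CCC(=O)C[S@:3]([CH:2]=[C:8]=[CH2:7])=[O:1]`. The step drawn here, read from left to right, is a [2,3]-sigmatropic rearrangement of a propargylic sulfenate to an allenyl sulfoxide. The reactant `[CH:2]#[C:8][CH2:7][O:1][S:3]CC(=O)CC` is an open-chain molecule, and its sulfur atom S3 is divalent: it holds O1 by one single bond and the methylene of the ketone side chain by another. O1 is bound in turn to C7, a methylene carbon. C7 is joined by a single bond to C8, and C8 is joined by a triple bond to C2, the terminal alkyne carbon, which bears one hydrogen. The ketone carbonyl, its ethyl group and the methylene next to sulfur carry no labels, and none of their bonds stands among those that change. One bond forms and one breaks: C2-S3 forms between the alkyne terminus and sulfur, and C7-O1 breaks. Three further bonds change their order as drawn: C8-C7 rises to a double bond, O1-S3 rises to a double bond, and C2-C8, a triple bond in the reactant, is a double bond in the product. At the saddle point the reacting atoms C2, S3, O1, C7 and C8 form a ring of five atoms. New in the product `[CH2:7]=[C:8]=[CH:2][S@:3](=[O:1])CC(=O)CC` is the allene C2, C8, C7, which ends in the methylene C7, and a sulfur S3 that bears O1 as a sulfoxide oxygen, the allene at C2 and the ketone side chain; the drawing fixes one configuration at S3. The geometries come from B3LYP-D3(BJ)/def2-SVP; the barriers, electronic energies in the gas phase, count from the reactant at its lowest located minimum. Between M06-2X/def2-TZVP and ωB97M-V/def2-TZVP this step's barrier moves by -2.0 kcal/mol: from 26.6 kcal/mol to 24.6 kcal/mol. Over 65 steps of the class, computed alike, that change has a median of -1.8 kcal/mol; its middle eight tenths run from -2.5 kcal/mol to -1.5 kcal/mol: this step lies inside that span. What to allow for on a next step of this class computed alike: 0.7 kcal/mol around the barrier at M06-2X/def2-TZVP with the class's median added, as in eight of ten or more of these steps. For this step the sum is 24.8 kcal/mol and the barrier at ωB97M-V/def2-TZVP 24.6 kcal/mol: 0.2 kcal/mol apart, within the allowance; without the median added the miss is 2.0 kcal/mol; this step is itself among the 65 steps counted.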